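I start from the drawing and nothing else: `C[C@]1(CO)C[C@H:1]2[CH:2]=[CH:6][C@@H:7]1[C:4](=O)[O:3]2>>O=[C:4]=[O:3].C[C@]1(CO)C[CH:1]=[CH:2][CH:6]=[CH:7]1`. The forecaster thought of a bridge of two atoms leaving a ring as carbon dioxide. As drawn, from left to right, this step is a retro-Diels-Alder loss of carbon dioxide from the bicyclic adduct of a 2-pyrone and an alkene.

I read the atoms off one by one. C1 carries the ring oxygen O3. C7 carries the carbonyl carbon C4. O3 and C4 are bonded to each other, and that pair spans the gap between C1 and C7. C2 and C6 share a double bond and link C1 to C7 along a second route. A third route runs from C1 through a methylene and a quaternary carbon to C7. That quaternary carbon bears the methyl and hydroxymethyl groups. The carbons alone make a ring of six.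

Now the bookkeeping. C7-C4 breaks. C1-O3 breaks. In the drawn product, C2-C1 and C7-C6 are double bonds, and C6-C2 has dropped to a single bond. O3-C4 has risen to a double bond in carbon dioxide.

Then comes the forecast, and I keep it apart from everything computed. The forecaster expected carbon dioxide and a conjugated diene to supply a strong driving force. It reasoned that this force would keep the barrier down. The alkene between C2 and C6 should add allylic stabilization. From there the forecaster inferred one figure for the barrier.

The forecaster also judged the two breaking bonds to be unequal. It thought C1-O3 would be comparatively weak and cheap to cleave. That bond should be stretched the least at the saddle point. The forecaster assumed C7-C4 would be harder to break. It expected C7-C4 to lag and to stand longer at the saddle point, because the carbon framework would have to rehybridize. The forecaster pictured the transition state roughly midway along the path.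

Now I turn to the calculation. I begin by making sure there is a true saddle point to talk about. The structure found between the two ends carries a single imaginary frequency of 509i cm-1.

Next I ask how high it stands, and I fix the terms before any energy. The setting, unless another is named: electronic energy, M06-2X/def2-TZVP//B3LYP-D3(BJ)/def2-SVP, the gas phase, with a barrier measured from the minimum at the reactant end of the path. Read across the functionals and basis sets, the barrier in electronic energy above the minimum at the reactant end of the path in the gas phase, always with the saddle point and the minima on both sides as optimised at B3LYP-D3(BJ)/def2-SVP, comes to 30.5 kcal/mol at B3LYP-D3(BJ)/def2-SVP, 30.1 kcal/mol at B3LYP/6-31G(d), 27.7 kcal/mol at B3LYP-D3(BJ)/def2-TZVP, 33.7 kcal/mol at PBE0-D3(BJ)/def2-TZVP and 37.2 kcal/mol at M06-2X/def2-TZVP. The blind forecast of 31.0 kcal/mol for the barrier in electronic energy above the minimum at the reactant end of the path at M06-2X/def2-TZVP//B3LYP-D3(BJ)/def2-SVP in the gas phase was 6.2 kcal/mol too low. The step as a whole comes with a reaction energy of -6.9 kcal/mol in electronic energy between the minima at the two ends of the path at M06-2X/def2-TZVP//B3LYP-D3(BJ)/def2-SVP in the gas phase.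

On to geometry, one bond at a time. The carbon-carbon bond comes next. The optimised structure at the start has C7-C4 measuring 1.53 Å at the reactant end of the path. The saddle point has C7-C4 measuring 1.78 Å at the transition state. The forecast of 2.28 Å for C7-C4 was 0.50 Å too long.

Now the carbon-oxygen bond. The starting structure has C1-O3 measuring 1.45 Å at the reactant end of the path. At the saddle point I read C1-O3 measuring 2.19 Å at the transition state. The forecast of 2.05 Å for C1-O3 was 0.14 Å too short, which counts as a hit. But the guess that C1-O3 would be stretched the least does not hold: it is stretched more than C7-C4.

I leave lengths and turn to the electrons. By bond order is meant the Wiberg bond order in the IAO basis, by charge the IAO charge, at B3LYP-D3(BJ)/def2-SVP. Around the ring I read C2-C1 with a bond order of 1.42 at the transition state, C7-C6 with a bond order of 1.26 and C6-C2 with a bond order of 1.44. In the departing fragment I read O3-C4 with a bond order of 1.51.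

Charges need a fixed comparison, so I pair each atom with itself. The oxygen shows O3 with a charge of -0.34 e at the reactant end of the path and O3 with a charge of -0.44 e at the transition state. Its carbonyl partner shows C4 with a charge of 0.51 e at the reactant end of the path and C4 with a charge of 0.53 e at the transition state.

Then the motion across the saddle point. Of the stretching of the two breaking bonds in the imaginary mode, C7-C4 makes up 60%. The path has a single stage.

One question remains: where on the path does this structure stand? I go back to the two breaking bonds, and the computed structure has C7-C4 with a bond order of 0.60 at the transition state and C1-O3 with a bond order of 0.27. C7-C4 has made 37% of its change in bond order. C1-O3 has made 71% of its change in bond order. On average the two breaking bonds stand at 54% of their change in bond order. The same structure has a synchronicity of 0.68 at the transition state. The blind forecast that the transition state would be central holds: this is a central transition state.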